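What sits on the atoms that react, and what sits right beside them? One drawing shows the frame that all five members share: `[CH2:9]=[N+:5]=[N-:1].CCO[C:3]1=[CH:2]CCCC1>>CCO[C@:3]12CCCC[C@H:2]1[CH2:9][N:5]=[N:1]2`. The ring molecule here is `CCO[C:3]1=[CH:2]CCCC1`, with six carbons in its ring and one double bond, C2-C3. C2 bears a hydrogen and a ring methylene. C3 bears a ring methylene and the group that varies. The second molecule, `[CH2:9]=[N+:5]=[N-:1]`, is the same in every member, with a methylene carbon C9, a central N5 and a terminal N1.

Which bonds have to change? Two bonds form, C9-C2 and N1-C3. C2-C3 drops to a single bond, and C9-N5 drops to a single bond. At the transition state the reacting atoms form a ring of five atoms. The varied group thus stands directly on a reacting atom, the one that takes N1, and one bond away from C2, the atom that takes C9.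

What differs, then, and which atom touches C3? In `COC(=O)O[C:3]1=[CH:2]CCCC1`, the methoxycarbonyloxy member, and in `CCO[C:3]1=[CH:2]CCCC1`, the ethoxy member, an oxygen is bonded directly to C3. Behind that oxygen the methoxycarbonyloxy group carries a carbonyl carbon, and the ethoxy group carries an ethyl chain. In the other three members a carbon is bonded to C3. In `CC(=O)OC[C:3]1=[CH:2]CCCC1`, the acetoxymethyl member, it is a methylene carbon that bears the oxygen of the acetoxy group. In `[CH:2]1=[C:3](C2OCCO2)CCCC1`, the 1,3-dioxolan-2-yl member, it is a ring carbon bonded to two oxygens. In `CCOC(=O)[C:3]1=[CH:2]CCCC1`, the ethoxycarbonyl member, it is a carbonyl carbon, and this carbonyl stands directly beside the double bond C2-C3. As drawn, then, there are two groups: two members bound through oxygen and three bound through carbon.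

What would one expect from these drawings alone? The forecaster reasoned that the carbon end of the dipole would act as the nucleophile. It reasoned that the barrier would be lowest with an electron-poor alkene and an electrophilic C2. The forecaster thought that donor groups on C3 would push electron density toward C2 and would work against this orientation. The forecaster expected that the conjugated ester would lower the empty orbital of the alkene and polarise the double bond toward an electrophilic C2, so that the ethoxycarbonyl barrier should be the lowest of the set. The forecaster thought that the acetoxymethyl and 1,3-dioxolan-2-yl groups would withdraw only weakly, and that they would leave the alkene close to an ordinary one. The forecaster judged that the acetoxymethyl member would lie slightly below the 1,3-dioxolan-2-yl member because an acetal carbon directly on C3 would hinder the approach of N1 more than a group held off by a methylene spacer. The forecaster expected that the two oxygen-bound members would be the slowest. It reasoned that the oxygen of the methoxycarbonyloxy group would still donate into the double bond, and that the acyl group would drain much of its lone-pair density. The forecaster expected that ethoxy would act as a strong donor and make C2 the nucleophilic end, so that its barrier should be the highest.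

How high are the barriers? Before any two can be compared, their footing must be stated: unless the sentence names something else, read every energy as electronic energy at ωB97M-V/def2-TZVP on geometries from B3LYP-D3(BJ)/def2-SVP in the gas phase and every barrier as measured from the separated molecules. On the five barriers, the blind forecast that the barriers would rise in the order the ethoxycarbonyl member, the acetoxymethyl member, the 1,3-dioxolan-2-yl member, the methoxycarbonyloxy member and the ethoxy member holds as far as the calculation tells them apart: in rising order of the barrier in electronic energy above the separated molecules at ωB97M-V/def2-TZVP//B3LYP-D3(BJ)/def2-SVP in the gas phase: the ethoxycarbonyl member, 13.8 kcal/mol; the 1,3-dioxolan-2-yl member, 18.2 kcal/mol, and the acetoxymethyl member, 18.3 kcal/mol, about the same; the methoxycarbonyloxy member, 19.7 kcal/mol; the ethoxy member, 24.2 kcal/mol. The members are spread over a range of 10.4 kcal/mol between the lowest and the highest value of the barrier in electronic energy above the separated molecules at ωB97M-V/def2-TZVP//B3LYP-D3(BJ)/def2-SVP in the gas phase in the series.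

Which other quantity changes from member to member along with these barriers? A sceptic takes them one at a time. Does the reaction energy go along with the barrier here? In rising order of the reaction energy in electronic energy between the separate, relaxed molecules of the two sides at ωB97M-V/def2-TZVP//B3LYP-D3(BJ)/def2-SVP in the gas phase: the 1,3-dioxolan-2-yl member, -39.5 kcal/mol; the methoxycarbonyloxy member, -38.4 kcal/mol, and the acetoxymethyl member, -37.5 kcal/mol, about the same; the ethoxy member, -36.2 kcal/mol; the ethoxycarbonyl member, -34.2 kcal/mol. Among the five members, in four of the eight pairs that differ in both, the lower barrier in electronic energy above the separated molecules at ωB97M-V/def2-TZVP//B3LYP-D3(BJ)/def2-SVP in the gas phase goes with the lower reaction energy between the separate, relaxed molecules of the two sides, in the other four with the higher: the two do not go one way together; in one further pair the barrier differs though the reaction energy does not. Bond orders and charges come next, and the bond orders are of Wiberg's kind, in the IAO basis and the charges are IAO charges, at B3LYP-D3(BJ)/def2-SVP.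

How far have the new bonds come at the saddle point? The transition state is early in all five members. What about the member with a carbonyl carbon on C3? There C9-C2 stands at 43% of its change in bond order at the transition state of the ethoxycarbonyl member, and N1-C3 stands at 23% of its change in bond order. At the transition state of the ethoxycarbonyl member, N1-C3 is less advanced than C9-C2. For comparison, take the ethoxy member: C9-C2 stands at 37% of its change in bond order at the transition state of the ethoxy member, and N1-C3 stands at 27% of its change in bond order.

Does the barrier go along with the charge on N1 at the transition state? In rising order of the charge on N1 at the transition state: the ethoxy member, -0.17 e; the methoxycarbonyloxy member, -0.13 e, and the 1,3-dioxolan-2-yl member, -0.12 e, and the acetoxymethyl member, -0.11 e, about the same; the ethoxycarbonyl member, -0.07 e. Among the five members, in every pair that differs in both, the lower barrier in electronic energy above the separated molecules at ωB97M-V/def2-TZVP//B3LYP-D3(BJ)/def2-SVP in the gas phase goes with the less negative charge on N1 at the transition state; in two further pairs the barrier differs though that charge does not. C2 is the next atom to ask about, and in rising order of the charge on C2 at the transition state: the ethoxy member, -0.18 e, and the methoxycarbonyloxy member, -0.18 e, about the same; the 1,3-dioxolan-2-yl member, -0.14 e, and the acetoxymethyl member, -0.14 e, about the same; the ethoxycarbonyl member, -0.11 e.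

That leaves C3, the carbon that bears the varied group. The two members bound through oxygen show C3 with a charge of 0.15 e at the transition state of the methoxycarbonyloxy member and C3 with a charge of 0.17 e at the transition state of the ethoxy member. The three bound through carbon show C3 with a charge of -0.05 e at the transition state of the acetoxymethyl member, C3 with a charge of -0.04 e at the transition state of the 1,3-dioxolan-2-yl member and C3 with a charge of -0.10 e at the transition state of the ethoxycarbonyl member. Does the barrier go along with the charge on C3? Among the five members, in every pair that differs in both, the lower barrier in electronic energy above the separated molecules at ωB97M-V/def2-TZVP//B3LYP-D3(BJ)/def2-SVP in the gas phase goes with the more negative charge on C3 at the transition state; in one further pair the barrier differs though that charge does not.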